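Read from the structures as drawn, `C[C:7]#[N+:2][CH2-:6].C[C:4]#[C:1]c1ccc(F)cc1>>C[C:7]1=[N:2][CH2:6][C:1](c2ccc(F)cc2)=[C:4]1C` puts a methyl group on C7, a methyl group on C4 and a para-fluorophenyl group on C1, while C6 carries two hydrogens and no other substituent. N2 stands between C7 and C6 and has no group of its own. In the alkyne, C4 and C1 are joined by a triple bond and each bears one substituent, so the alkyne is unsymmetrical, with a methyl group at one end and an aryl group at the other. In the other reactant, C7 is triply bonded to N2, N2 carries a formal positive charge, and C6, singly bonded to N2, carries a formal negative charge.

The step drawn here, read from left to right, is a 1,3-dipolar cycloaddition of a nitrile ylide to an alkyne.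

Two bonds form, C7-C4 and C6-C1, and no bond breaks as drawn. The drawing fixes the pairing of the ends: the methyl-bearing carbon C7 of the ylide meets the methyl-bearing alkyne carbon C4, and the methylene end C6 meets the aryl-bearing carbon C1. The other pairing of the ends lies outside this step. The product is a five-membered ring of four carbons and one nitrogen. Its atoms run C7, N2, C6, C1, C4 in that order, with C4 joined back to C7. C4-C1 is drawn triple in the alkyne and double in the product. C7 carries a double bond to nitrogen in the product, and C6 is a methylene carbon with single bonds to N2 and C1. The formal charges of the ylide are gone from the product as drawn. Each substituent stays on the carbon that carried it: the methyl groups on C7 and C4, the aryl group on C1. The drawing gives connectivity and formal charge, and it gives no distance at any point between the two ends. The fluorine stays on the aryl ring, para to the carbon bonded to C1, in reactant and product alike.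

At B3LYP-D3(BJ)/def2-SVP in the gas phase: electronic energies, counted from the complex of the two partners; a bond's progress is the share made of its change in Wiberg bond order between the path's two ends. 12.8 kcal/mol is the barrier, -84.9 kcal/mol the reaction energy. The saddle point has C7-C4 at 2.36 Å (bond order 0.23) and C6-C1 at 2.57 Å (bond order 0.17). There the two forming bonds have come 19% of their way on the mean; in its class, 207 steps computed alike, the median is 19% and eight of ten lie between 16% and 20%: this step lies at that median. Halved at the median of their reaction energies, -86.8 kcal/mol, these steps show a median of 18% at the saddle points of the more downhill half and of 19% in the other half: within a point of each other: in this class the two halves do not part; this step is of the less downhill half. Its class beside two others computed alike, in the order of their median reaction energies; each gives that median and the median of how far the bonds have come at the saddle points: this step's own class, 207 steps: -86.8 kcal/mol, 19%; 109 steps of the kind a transfer of two hydrogens from formic acid to an imine, drawn as one step: -19.2 kcal/mol, 49%; 509 steps of the kind a Cope rearrangement: -2.0 kcal/mol, 49%. A next step of this step's class has 3 points to allow for around the class's median: eight of ten or more of its steps keep within that.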